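In the reactant `COC[C:4]1=[CH:3][CH:1]=[CH:9][C@H:7]1[SiH3:6]`, a five-membered carbon ring carries two groups. A silyl group stands on C7, the one saturated ring carbon, which also bears a hydrogen atom. A methoxymethyl group stands on C4, directly next to C7; its methylene carbon is joined to the ring, and its oxygen is bonded to that methylene carbon and to a methyl group. The other neighbour of C7 is C9, which bears a hydrogen atom and no group. The remaining ring atoms, C3 and C1, each bear one hydrogen atom as well. The ring holds two double bonds, C3-C4 and C9-C1, joined by the single bond C1-C3. Silicon on C7 therefore has two ring carbons next to it: C4 with the methoxymethyl group and C9 with hydrogen.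

The step as drawn is `COC[C:4]1=[CH:3][CH:1]=[CH:9][C@H:7]1[SiH3:6]>>COC[C:4]1=[CH:7][C@H:9]([SiH3:6])[CH:1]=[CH:3]1`. Reactant and product are isomers, and the ring stays five-membered. In the product `COC[C:4]1=[CH:7][C@H:9]([SiH3:6])[CH:1]=[CH:3]1` silicon stands on C9, now the saturated ring carbon, and C7 is an unsaturated ring carbon with one hydrogen atom. The silyl group has thus passed to the neighbour that carries hydrogen, and the methoxymethyl group remains on C4. One bond to silicon breaks and one forms, while the ring keeps all of its carbon-carbon bonds. The two ring double bonds take new places: in the product they are C7-C4 and C1-C3. C7 is the stereocentre of the reactant and C9 that of the product. How high is the barrier to this shift?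

Each number in a solvent rests on single points at the gas-phase geometries, in electronic energy at B3LYP-D3(BJ)/def2-SVP, and is set against the gas phase; the barrier is counted from the minimum at the reactant end of the path; up to 0.5 kcal/mol counts as about the same. For this step the calculation gives a barrier of 15.7 kcal/mol in the gas phase. Acetonitrile lowers the barrier by 0.6 kcal/mol in the conductor-like model and lowers it by 0.4 kcal/mol in SMD: the second counts as about the same as in the gas phase. Toluene lowers the barrier by 0.3 kcal/mol in the conductor-like model and lowers it by 0.1 kcal/mol in SMD: both count as about the same as in the gas phase. Acetonitrile and toluene leave the barrier about where the other does, 0.3 kcal/mol apart, both in the conductor-like model. Charges are IAO charges. The labelled atoms are the silicon atom Si6 and the ring carbons C1, C3, C4, C7 and C9 as drawn: Si6-C7 breaks, Si6-C9 forms, C7-C4 and C1-C3 rise to double bonds, and C9-C1 and C3-C4 drop to single bonds. The labelled atoms bear about as much charge, whatever its sign, at the transition state as at the reactant end of the path. Of every 100 steps computed alike whose labelled atoms bear about as much charge, signs aside, at the transition state, acetonitrile in the conductor-like model lowers the barrier in 51, leaves it about the same in 33 and raises it in 16: this step is one of the 51 with the lower barrier; in SMD acetonitrile leaves this step's barrier about the same.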